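`Clc1ccc([C:4](C2CC2)=[O+:7][BH3-:8])cc1`

In this case the carbon C4 bears a para-chlorophenyl ring and a cyclopropyl group, and the adjacent oxygen O7 bears the boron B8, in the step drawn as `Clc1ccc([C:4](C2CC2)=[O+:7][BH3-:8])cc1>>Clc1ccc([C@H:4](C2CC2)[O:7][BH2:8])cc1`. As drawn, from left to right, this step is a hydride shift from boron to carbon in the Lewis adduct of a borane and a carbonyl compound. The left-hand species is one molecule, neutral overall: a ketone with a borane attached at its carbonyl oxygen. Formal charges are drawn on this adduct, a positive one on O7 and a negative one on B8. Three hydrogens stand on B8, and H8 names the one among them that moves. C4 carries no hydrogen on this side, and C4-O7 is drawn as a double bond. The right-hand species is also one molecule, an alkoxyborane, and it is drawn with no formal charge on any atom. In this product O7 is an alkoxy oxygen and B8 holds two hydrogens. One bond is new on the product side, H8-C4, which joins the named hydrogen to the former carbonyl carbon. One bond is gone, B8-H8. C4-O7 drops to a single bond. The formal charges on O7 and B8 are gone as well. C4 is a stereocentre on the right-hand side, and the drawing specifies one configuration there. Throughout this class one molecule becomes another; the geometries, the harmonic frequencies and the energies all come from one level, B3LYP-D3(BJ)/def2-SVP in the gas phase; both reaction energies are differences between the reactant and the product, each at its lowest located minimum, product side less reactant side; 298.15 K, every species an ideal gas at 1 atm. The correction of this step is +1.4 kcal/mol: its reaction energy is -28.7 kcal/mol in electronic energy and -27.3 kcal/mol in free energy. The correction splits into +1.7 kcal/mol from zero-point energy and thermal enthalpy and -0.3 kcal/mol from the entropy term. Over all 14,077 computed steps in which one molecule becomes another, whatever their class, none larger than 26 non-hydrogen atoms, the median correction is 0.0 kcal/mol, four in five from -1.7 kcal/mol to +2.8 kcal/mol; so a step of no known class is estimated by its electronic reaction energy unchanged, with 2.8 kcal/mol as the margin. In this one class 253 steps are counted: median correction +2.8 kcal/mol, four fifths of them between +1.7 kcal/mol and +3.7 kcal/mol; the step told here stands under that range. The finer rule puts the reaction energy in free energy of a further step of the class at its electronic reaction energy plus 2.8 kcal/mol, margin 1.1 kcal/mol (how far that range reaches from its median); both margins are on the correction between the two kinds of energy, neither on the level's own error. Here the rule by the count of molecules leaves -28.7 kcal/mol as it stands, and the calculation gives -27.3 kcal/mol: a gap of 1.4 kcal/mol, inside that rule's margin of 2.8 kcal/mol. The class's rule yields -28.7 kcal/mol plus 2.8 kcal/mol, that is -25.9 kcal/mol, and leaves 1.4 kcal/mol to the computed -27.3 kcal/mol: outside the class's margin of 1.1 kcal/mol; here the two rules come equally near.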